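The 4-cyanophenyl member: `N#Cc1ccc([C:5]2=[CH:9][CH2:2][S:8][CH:4]=[CH:3]2)cc1>>N#Cc1ccc(/[C:5]([CH:9]=[CH2:2])=[CH:3]/[CH:4]=[S:8])cc1`

The hydrogen member: `[CH:5]1=[CH:9][CH2:2][S:8][CH:4]=[CH:3]1>>[CH:5](/[CH:9]=[CH2:2])=[CH:3]/[CH:4]=[S:8]`

The two reactions drawn here belong to one class: read from left to right, each is a six-electron ring opening of a 2H-thiopyran, in which the bond from sulfur to the saturated ring carbon breaks, to an open-chain thiocarbonyl compound with a cis middle double bond.

In the 4-cyanophenyl member and the hydrogen member alike, the reactant is a six-membered ring of five carbon atoms and one sulfur atom. In ring order its atoms are S8, C2, C9, C5, C3 and C4, and C2 is the methylene carbon. In both reactions S8-C2 breaks and no new bond forms, so the ring opens. Around the remaining chain the drawn bonds change in one way in both members. S8-C4 rises to a double bond, C2-C9 rises to a double bond and C5-C3 rises to a double bond, while C9-C5 drops to a single bond and C3-C4 drops to a single bond. The members differ at one position, C5, which carries a hydrogen atom in the hydrogen member and a 4-cyanophenyl group in the 4-cyanophenyl member. This atom is on neither end of the bond that breaks: it is two bonds from C2 and three bonds from S8, and two of its own ring bonds are among those redrawn. Each product is an open chain with a thiocarbonyl end at S8 and a methylene end at C2, and C5 carries the varied group in the middle of that chain.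

All barriers here come from one level, B3LYP-D3(BJ)/def2-SVP, in the gas phase; two barriers that lie 1.0 kcal/mol or less apart count as too close to call; the two barriers have the same kind of zero: the reactant at its lowest located minimum; both kinds of energy are computed on one set of geometries, optimised at B3LYP-D3(BJ)/def2-SVP, with the harmonic frequencies from there; a zero-point-corrected energy holds the electronic energy and the zero-point energy of the harmonic vibrations.

In electronic energy the calculation gives 25.2 kcal/mol for the 4-cyanophenyl member and 24.1 kcal/mol for the hydrogen member: the hydrogen member has the lower barrier, by 1.1 kcal/mol.

For the 4-cyanophenyl member the barrier in the zero-point-corrected energy is 23.9 kcal/mol, for the hydrogen member it is 22.8 kcal/mol, a gap of 1.1 kcal/mol with the hydrogen member as the lower.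

Between electronic energy and the zero-point-corrected energy the two barriers move by -1.3 kcal/mol (the 4-cyanophenyl member) and -1.3 kcal/mol (the hydrogen member): taken as the hydrogen member's barrier less the 4-cyanophenyl member's, the gap is -1.1 kcal/mol before the change and after, the same to the tenth.

Over 263 counted pairs, made of 242 reactions of this class, 1.3 kcal/mol is the median size of a barrier's move and 0.1 kcal/mol that of a gap's; eight of ten gaps move by 0.2 kcal/mol or less; where the gap is called in electronic energy, in 160 pairs, the order holds in the zero-point-corrected energy in 158, turns in none and is too close to call in 2; this pair is one of those counted.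

Where a further pair of the class comes in, the gap in electronic energy carries over to the zero-point-corrected energy as it is, within 0.2 kcal/mol in eight cases of ten; against a gap's 0.1 kcal/mol, a barrier's own median move is 1.3 kcal/mol: twice as much or more; the 0.2 kcal/mol comes from the spread of the gaps' moves and says nothing of the error of the harmonic treatment.

This pair's gap moves by 0.0 kcal/mol, within the allowance of 0.2 kcal/mol; the pair's order holds: the hydrogen member has the lower barrier in electronic energy and in the zero-point-corrected energy.

How often such an estimate holds was counted on some computed cases of the class; for further cases it may hold less often.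

Outside that comparison, on the same geometries, the more reliable ωB97M-V/def2-TZVP gives electronic barriers of 33.1 kcal/mol for the 4-cyanophenyl member and 31.9 kcal/mol for the hydrogen member.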